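`CN1[CH2:9][CH:5]=[CH:4][CH2:3]1>>Cn1[cH:9][cH:5][cH:4][cH:3]1.[H][H]`

`CN1[CH2:9][CH:5]=[C:4](C2OCCO2)[CH2:3]1>>Cn1[cH:9][cH:5][c:4](C2OCCO2)[cH:3]1.[H][H]`

Each of the two reactions drawn here, read from left to right, is a loss of dihydrogen from a five-membered ring (a 1,4-elimination across the ring).

Both reactions share one reacting core: a five-membered ring of one nitrogen atom and four carbon atoms, with a methyl group on the nitrogen and a double bond between C5 and C4. C9 and C3 are the two ring carbons bonded to the nitrogen, and each gives up one of its hydrogens, H9 from C9 and H3 from C3. In both the hydrogen member and the 1,3-dioxolan-2-yl member, H9-C9 breaks, C3-H3 breaks and H9-H3 forms. Within the ring, C9-C5 rises to a double bond, C4-C3 rises to a double bond and C5-C4 drops to a single bond. One group separates the two members, and it stands on C4. In the hydrogen member, C4 carries a hydrogen atom; in the 1,3-dioxolan-2-yl member, it carries a second five-membered ring, with two oxygen atoms, attached through the carbon between those oxygens. C4 keeps the same bond partners throughout; it is a neighbour of C3 and lies two bonds from C9. The products are dihydrogen and a pyrrole with the methyl group on nitrogen, which in the 1,3-dioxolan-2-yl member bears the oxygen-containing ring on C4.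

Either member's barrier starts from the reactant at its lowest located minimum; the geometries come from B3LYP-D3(BJ)/def2-SVP for both levels; every barrier below is an electronic energy in the gas phase; no lower barrier is named where the two lie within 1.0 kcal/mol. The hydrogen member comes to a barrier of 45.2 kcal/mol at B3LYP-D3(BJ)/def2-SVP, the 1,3-dioxolan-2-yl member to one of 46.6 kcal/mol, a gap of 1.4 kcal/mol with the hydrogen member as the lower. At B3LYP-D3(BJ)/def2-TZVP the calculation gives 46.1 kcal/mol for the hydrogen member and 47.1 kcal/mol for the 1,3-dioxolan-2-yl member: 1.0 kcal/mol apart, and so too close to call. With the change of level the hydrogen member's barrier moves by +0.9 kcal/mol and the 1,3-dioxolan-2-yl member's by +0.5 kcal/mol: the gap (the 1,3-dioxolan-2-yl member's barrier less the hydrogen member's) goes from +1.4 kcal/mol to +1.0 kcal/mol and so moves by 0.4 kcal/mol. For the 213 pairs counted in this class, which 178 reactions make up, the median size of a barrier's move is 0.9 kcal/mol, that of a gap's move 0.1 kcal/mol; 0.2 kcal/mol or less holds for eight of ten gaps; of the 60 pairs whose gap is called at B3LYP-D3(BJ)/def2-SVP, the order is kept at B3LYP-D3(BJ)/def2-TZVP by 56, turned round by none and too close to call for 4; this pair is among those counted. Should a further pair of this class come up, what the gap is at B3LYP-D3(BJ)/def2-SVP serves as the estimate at B3LYP-D3(BJ)/def2-TZVP, and 0.2 kcal/mol is what eight of ten keep within; a single barrier is another matter: its median move, 0.9 kcal/mol, is at least twice the gap's, 0.1 kcal/mol; the 0.2 kcal/mol comes from the spread of the gaps' moves and holds nothing of the error of either level. The gap of this pair moves by 0.4 kcal/mol, which lies beyond the 0.2 kcal/mol of eight in ten; the hydrogen member has the lower barrier at B3LYP-D3(BJ)/def2-SVP; at B3LYP-D3(BJ)/def2-TZVP the two are too close to call.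

How often such an estimate holds was counted on some computed cases of the class; for further cases it may hold less often.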